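Bonds to make and break in `C[C:6]1=[C:5](c2ccc(C#N)cc2)[CH2:9][CH:2]=[CH:11][CH2:4]1>>C[c:6]1[c:5](-c2ccc(C#N)cc2)[cH:9][cH:2][cH:11][cH:4]1.[H][H]`: H9-H4 forms, while H9-C9 and C4-H4 break. As drawn, from left to right, this step is a loss of dihydrogen from a cyclohexa-1,4-diene to an arene.

Notes on the reactant `C[C:6]1=[C:5](c2ccc(C#N)cc2)[CH2:9][CH:2]=[CH:11][CH2:4]1`: it has one non-aromatic six-membered carbon ring, running C6, C5, C9, C2, C11, C4 and back to C6. The ring holds two double bonds, C5-C6 and C11-C2, and two methylene carbons, C9 and C4, which stand opposite each other. C9 carries H9 and one further hydrogen; C4 carries H4 and one further hydrogen. So the two departing hydrogens come from different carbons, and those carbons are linked through C2 and C11 on one side of the ring and through C5 and C6 on the other.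

Substituents next. C6 bears a methyl group, and C5 bears a phenyl ring with a cyano group para to the bond that joins it to C5. C2 and C11 each bear one hydrogen. C5 is bonded to C9 and C6 is bonded to C4, so each substituted carbon is a direct neighbour of a carbon that gives up a hydrogen.

All six ring bonds change order. C9-C5, C9-C2, C6-C4 and C4-C11, single as drawn in the reactant, gain double-bond character. C5-C6 and C11-C2, double as drawn in the reactant, end up as ring bonds of the arene.

The products are dihydrogen, made of H9 and H4, and the biaryl `C[c:6]1[cH:4][cH:11][cH:2][cH:9][c:5]1-c1ccc(C#N)cc1`: its ring is a new benzene ring, and C9 and C4 now bear one hydrogen each.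

Barriers from the reactant at its lowest located minimum, in electronic energy, in the gas phase, on geometries optimised at B3LYP-D3(BJ)/def2-SVP. 45.6 kcal/mol at B3LYP-D3(BJ)/def2-SVP, 49.7 kcal/mol at ωB97M-V/def2-TZVP: this step's barrier moves by +4.1 kcal/mol between the two. Its class, 73 steps computed alike, has a median of +3.6 kcal/mol for that change, with eight of ten from +3.2 kcal/mol to +4.0 kcal/mol: this step lies over the upper end of that span. The barrier at B3LYP-D3(BJ)/def2-SVP with the class's median added came within 0.4 kcal/mol of the barrier at ωB97M-V/def2-TZVP in eight of ten or more of these steps: allow for as much on a next step of the class. On this step itself 45.6 kcal/mol with the median added gives 49.2 kcal/mol, 0.5 kcal/mol from the 49.7 kcal/mol at ωB97M-V/def2-TZVP: outside that allowance.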